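Two bonds have to break in `CC(=O)[C@@]1(C)C[C@H:2]2[CH:3]=[N:4][C@@H:6]1[N:1]=[N:5]2>>CC(=O)[C@@]1(C)C[CH:2]=[CH:3][N:4]=[CH:6]1.[N:5]#[N:1]`, C2-N5 and N1-C6, and none has to be made between atoms that were unbonded. Within the same step, C2-C3 rises to a double bond, C6-N4 rises to a double bond, N5-N1 rises to a triple bond and N4-C3 drops to a single bond. N1 and N5 leave as dinitrogen, and the six-membered ring left behind holds N4.

As drawn, from left to right, this step is a retro-Diels-Alder loss of dinitrogen from the bicyclic adduct of an azine and an alkene.

A careful reader asks first where any number for this step comes from. Which geometry stands behind it? The saddle point and the minima on both sides were optimised at B3LYP-D3(BJ)/def2-SVP, and every other level used here is a single point on those geometries. What has to be known, then? How high is the barrier at each level, and how far does the number differ from one level to the next? Energies are given in electronic energy at B3LYP-D3(BJ)/def2-SVP in the gas phase, unless something else is named, and a barrier is counted from the reactant at its lowest located minimum.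

For a change of basis set alone, going from B3LYP-D3(BJ)/def2-SVP to B3LYP-D3(BJ)/6-31G(d)//B3LYP-D3(BJ)/def2-SVP, in electronic energy in the gas phase, moves the barrier, counted from the reactant at its lowest located minimum, by 0.2 kcal/mol, which counts as about the same. The same question goes to a second basis set, and here going from B3LYP-D3(BJ)/def2-SVP to B3LYP-D3(BJ)/def2-TZVP//B3LYP-D3(BJ)/def2-SVP, in electronic energy in the gas phase, lowers the barrier, counted from the reactant at its lowest located minimum, by 1.4 kcal/mol. Now hold the basis set of the geometry and change the functional. With a second functional, going from B3LYP-D3(BJ)/def2-SVP to PBE0-D3(BJ)/def2-SVP//B3LYP-D3(BJ)/def2-SVP, in electronic energy in the gas phase, raises the barrier, counted from the reactant at its lowest located minimum, by 3.7 kcal/mol. With a third, going from B3LYP-D3(BJ)/def2-SVP to ωB97X-D/def2-SVP//B3LYP-D3(BJ)/def2-SVP, in electronic energy in the gas phase, raises the barrier, counted from the reactant at its lowest located minimum, by 5.0 kcal/mol. That third functional also comes paired with a different basis set, and going from B3LYP-D3(BJ)/def2-SVP to ωB97X-D/6-311+G(d,p)//B3LYP-D3(BJ)/def2-SVP, in electronic energy in the gas phase, raises the barrier, counted from the reactant at its lowest located minimum, by 3.9 kcal/mol.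

Those are differences, and a sceptic wants the barriers themselves, in the same sequence. The calculation gives a 7.9 kcal/mol barrier in electronic energy above the reactant at its lowest located minimum at B3LYP-D3(BJ)/def2-SVP in the gas phase to start from. Next comes a 7.7 kcal/mol barrier in electronic energy above the reactant at its lowest located minimum at B3LYP-D3(BJ)/6-31G(d)//B3LYP-D3(BJ)/def2-SVP in the gas phase. The second basis set yields a 6.5 kcal/mol barrier in electronic energy above the reactant at its lowest located minimum at B3LYP-D3(BJ)/def2-TZVP//B3LYP-D3(BJ)/def2-SVP in the gas phase. The second functional brings an 11.6 kcal/mol barrier in electronic energy above the reactant at its lowest located minimum at PBE0-D3(BJ)/def2-SVP//B3LYP-D3(BJ)/def2-SVP in the gas phase. The third stands at a 12.9 kcal/mol barrier in electronic energy above the reactant at its lowest located minimum at ωB97X-D/def2-SVP//B3LYP-D3(BJ)/def2-SVP in the gas phase. Its pairing with the different basis set brings an 11.8 kcal/mol barrier in electronic energy above the reactant at its lowest located minimum at ωB97X-D/6-311+G(d,p)//B3LYP-D3(BJ)/def2-SVP in the gas phase.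

What of the two sides of the step, the reactant set against the ring product and dinitrogen? The same levels answer, in the same sequence. The geometry's own level yields a -29.5 kcal/mol reaction energy in electronic energy between the separate, relaxed molecules of the two sides at B3LYP-D3(BJ)/def2-SVP in the gas phase, and the first single point yields a -27.6 kcal/mol reaction energy in electronic energy between the separate, relaxed molecules of the two sides at B3LYP-D3(BJ)/6-31G(d)//B3LYP-D3(BJ)/def2-SVP in the gas phase. Then come a -35.7 kcal/mol reaction energy in electronic energy between the separate, relaxed molecules of the two sides at B3LYP-D3(BJ)/def2-TZVP//B3LYP-D3(BJ)/def2-SVP in the gas phase and a -21.2 kcal/mol reaction energy in electronic energy between the separate, relaxed molecules of the two sides at PBE0-D3(BJ)/def2-SVP//B3LYP-D3(BJ)/def2-SVP in the gas phase. The remaining two are a -27.7 kcal/mol reaction energy in electronic energy between the separate, relaxed molecules of the two sides at ωB97X-D/def2-SVP//B3LYP-D3(BJ)/def2-SVP in the gas phase and a -31.6 kcal/mol reaction energy in electronic energy between the separate, relaxed molecules of the two sides at ωB97X-D/6-311+G(d,p)//B3LYP-D3(BJ)/def2-SVP in the gas phase.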